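The question is how high the barrier of `COc1ccccc1N1CCN(CCCCn2ccnc2[S@:7]([CH2:3][CH:6]=[CH2:8])=[O:4])CC1>>c1([S:7][O:4][CH2:8][CH:6]=[CH2:3])nccn1CCCCN1CCN(CC1)c1c(OC)cccc1` stands and how long C8-O4 and C3-S7 are at its transition state.

The forecaster could see the structures, the bonds that change, the level, the medium and what was asked, and it could see no number of the calculation. In the reactant S7 bears O4, C3 and a carbon of the imidazole ring, and C3 is joined through C6 to C8, with a double bond between C6 and C8. In the product O4 links S7 and C8. Between the two structures C8-O4 forms and C3-S7 breaks, while S7-O4 turns into a single bond, C6-C3 becomes a double bond and C8-C6 turns into a single bond. As drawn, the step is a [2,3]-sigmatropic shift of an allyl sulfoxide.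

The forecaster reasoned that the sulfur-carbon bond was weak and that the polarized sulfur-oxygen bond gave a nucleophilic oxygen. It concluded that these points should keep the barrier down. It expected the imidazole ring to lower the barrier slightly compared with a simple alkyl sulfoxide. It expected almost no electronic effect from the butyl chain, the piperazine and the methoxyphenyl group. The forecaster reasoned that C3-S7 should stretch at the saddle point because of the size of sulfur. It expected C8-O4 to be long there, with cleavage running ahead of formation.

Throughout, values are gas-phase electronic energy, counted from the reactant-side minimum, save where noted. The origin of geometries and energies is a neural network potential named OrbMol v2.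

The step comes with a reaction energy of -1.5 kcal/mol, between the two end minima. To reach the transition state, the reactant has to clear a 24.8 kcal/mol barrier. The blind guess of 21.0 kcal/mol for the barrier was 3.8 kcal/mol too low. The barrier belongs to one initial conformer.

Now the breaking bond. The reactant has C3-S7 at 1.83 Å at the reactant end of the path, and the optimised transition state has a C3-S7 distance of 2.42 Å at the transition state. The forecast of 2.35 Å for C3-S7 ended up 0.07 Å too short.

GFN2-xTB yielded the Wiberg bond orders. For the two bonds that form and break, the transition state shows a bond order of 0.36 for C8-O4 in the transition structure and a bond order of 0.35 for C3-S7. The same structure also shows a bond order of 1.56 for S7-O4, a bond order of 1.51 for C6-C3 and a bond order of 1.43 for C8-C6.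

Now the forming bond. The product has C8-O4 measuring 1.44 Å at the end of the path, and the transition state has C8-O4 of length 1.99 Å at the saddle. The guess of 2.05 Å for C8-O4 ended up 0.06 Å too long. The potential was built to copy ωB97M-V/def2-TZVPD. To agree with DFT on steps of this kind, the energy of the saddle point was lowered by three tenths of a kcal/mol. The sign of the gas-phase reaction energy is no guide to solution, where an allylic sulfoxide is as a rule favoured over its sulfenate, though less so with an electron-poor ring on sulfur.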